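`C[C@]1(Br)C[C@@H:1]2[C:5](=O)[O:2][C@H:6]1[CH:3]=[CH:7]2>>O=[C:5]=[O:2].C[C@]1(Br)C[CH:1]=[CH:7][CH:3]=[CH:6]1`

`CC1(C)C[C@H:1]2[C:5](=O)[O:2][C@@H:6]1[CH:3]=[CH:7]2>>O=[C:5]=[O:2].CC1(C)C[CH:1]=[CH:7][CH:3]=[CH:6]1`

Each of the two reactions drawn here, read from left to right, is a retro-Diels-Alder loss of carbon dioxide from the bicyclic adduct of a 2-pyrone and an alkene.

One substituent separates the two structures: the bromo member carries a bromine atom where the methyl member carries a second methyl group. That substituent stands on the unlabelled quaternary ring carbon, which holds one methyl group in either member and is bonded to C6 and to an unlabelled methylene carbon. It is therefore next to a reacting atom, C6, and the quaternary carbon itself gains or loses no bond. Each starting material is a bicyclic lactone. Bridgehead carbons C1 and C6 are linked by three two-atom bridges: the ester bridge of C5 and O2, the alkene bridge of C3 and C7, and the saturated bridge of the methylene and quaternary carbons. Each ring of the bicycle has six atoms.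

C1-C5 and C6-O2 break in both reactions. No new connection between atoms is made in either reaction. C5 and O2 leave with the carbonyl oxygen as carbon dioxide, and O2-C5 rises to a double bond. In the remaining ring, C1-C7 and C3-C6 each rise to a double bond, and C7-C3 drops to a single bond. The products are carbon dioxide and a cyclohexadiene, whose two saturated ring atoms are the methylene and quaternary carbons. The quaternary carbon keeps bromine and methyl in the bromo member and two methyl groups in the methyl member.

Both levels use one set of geometries, optimised at B3LYP-D3(BJ)/def2-SVP; for either member a barrier is the height above the reactant at its lowest located minimum; every barrier below is an electronic energy in the gas phase; gaps of 1.0 kcal/mol or less are left uncalled.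

The bromo member's barrier stands at 30.9 kcal/mol and the methyl member's at 32.1 kcal/mol at B3LYP-D3(BJ)/def2-SVP; between the two lies a gap of 1.2 kcal/mol, the bromo member being the lower.

For the bromo member the barrier at B3LYP-D3(BJ)/def2-TZVP is 28.3 kcal/mol, for the methyl member it is 29.5 kcal/mol: the bromo member has the lower barrier, by 1.2 kcal/mol.

Set against B3LYP-D3(BJ)/def2-SVP, B3LYP-D3(BJ)/def2-TZVP moves the bromo member's barrier by -2.6 kcal/mol and the methyl member's by -2.6 kcal/mol; the gap, the methyl member's barrier less the bromo member's, stays at +1.2 kcal/mol: unchanged to the tenth.

Among 115 counted pairs that 117 reactions of the class form, by size, the median move is 2.6 kcal/mol for a barrier and 0.2 kcal/mol for a gap, and eight gaps of ten move by 0.3 kcal/mol or less; of the 26 pairs with a called gap at B3LYP-D3(BJ)/def2-SVP the order is the same at B3LYP-D3(BJ)/def2-TZVP for 23, the other way round for none and too close to call for 3; this pair is among those counted.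

With a further pair of the class in view, take the gap at B3LYP-D3(BJ)/def2-SVP as the estimate of the gap at B3LYP-D3(BJ)/def2-TZVP, usually to within 0.3 kcal/mol; a barrier by itself moves by 2.6 kcal/mol in the median, at least twice as far as a gap (0.2 kcal/mol); none of these numbers says how accurate either level is.

The gap of this pair moves by 0.0 kcal/mol, which lies within the 0.3 kcal/mol that covers eight cases of ten; the bromo member has the lower barrier at B3LYP-D3(BJ)/def2-SVP and at B3LYP-D3(BJ)/def2-TZVP alike: the order holds.

How often such an estimate holds was counted on some computed cases of the class; for further cases it may hold less often.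

Outside that comparison, on the same geometries, the more reliable ωB97M-V/def2-TZVP gives barriers of 38.9 kcal/mol for the bromo member and 39.1 kcal/mol for the methyl member. By those values the two barriers are too close to rank.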